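`CC1(C)C[C:10]([C:9](=[O:6])[O-:4])([N+:3](=[O:1])[O-:8])C1`

Two groups sit on C10, a carbon of a four-membered ring: a carboxylate, made up of C9, O6 and O4, and a nitro group, made up of N3, O1 and O8. The ring carbon opposite C10 carries two methyl groups, and the two remaining ring atoms are methylene carbons. The step is drawn as `CC1(C)C[C:10]([C:9](=[O:6])[O-:4])([N+:3](=[O:1])[O-:8])C1>>CC1(C)C[C:10](=[N+:3]([O-:1])[O-:8])C1.[C:9](=[O:6])=[O:4]`. The step drawn here, read from left to right, is a loss of carbon dioxide from a nitroacetate anion. As drawn, C9-C10 breaks, and C9 departs with O4 and O6 as carbon dioxide. O4-C9 rises to a double bond, C10-N3 rises to a double bond, and N3-O1 drops to a single bond.

From these structures alone, the forecaster reasoned that the electron pair left on C10 would flow into the nitro group. It expected the charge to spread over N3, O1 and O8, and that spread should ease the transition state. The forecaster thought that the carboxylate would be a good leaving fragment because carbon dioxide should be nearly preformed in it. The forecaster judged that the four-membered ring would count somewhat against the step, since the double bond to N3 should force C10 toward planarity. The two methyl groups would have little electronic influence. For the balance of the step, the forecaster reasoned that the lost carbon-carbon bond would be compensated by the stabilised nitrogen-bearing anion and by the two strong bonds of carbon dioxide. The products should therefore lie below the reactant.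

Figures need a stated convention. Here the level is ωB97M-V/def2-TZVP//B3LYP-D3(BJ)/ma-def2-SVP (with p functions on hydrogen) in a conductor-like polarizable continuum model of water, energies are told in electronic energy and a barrier is measured from the reactant at its lowest located minimum, save where something else is named; the geometries were optimised in that medium too. The calculation finds a barrier of 19.7 kcal/mol above the reactant at its lowest located minimum, in electronic energy at ωB97M-V/def2-TZVP//B3LYP-D3(BJ)/ma-def2-SVP (with p functions on hydrogen) in a conductor-like polarizable continuum model of water. The blind forecast of 21.0 kcal/mol for the barrier in electronic energy above the reactant at its lowest located minimum at ωB97M-V/def2-TZVP//B3LYP-D3(BJ)/ma-def2-SVP (with p functions on hydrogen) in a conductor-like polarizable continuum model of water turned out 1.3 kcal/mol too high, which counts as a hit.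

The saddle point can also be examined with other functionals and another basis set. Across these, one set of structures, the saddle point and the minima on both sides as optimised at B3LYP-D3(BJ)/ma-def2-SVP (with p functions on hydrogen), gives a barrier in electronic energy above the reactant at its lowest located minimum in a conductor-like polarizable continuum model of water of 15.5 kcal/mol at B3LYP-D3(BJ)/ma-def2-SVP (with p functions on hydrogen), 13.5 kcal/mol at B3LYP-D3(BJ)/def2-TZVP, 17.0 kcal/mol at PBE0-D3(BJ)/def2-TZVP and 19.7 kcal/mol at ωB97M-V/def2-TZVP.

The medium is the other setting that the calculation varies. Turning to it, going from the gas phase to a conductor-like polarizable continuum model of dichloromethane at B3LYP-D3(BJ)/ma-def2-SVP (with p functions on hydrogen), both on the geometries optimised in a conductor-like polarizable continuum model of water, in electronic energy, raises the barrier, counted from the reactant at its lowest located minimum, by 3.1 kcal/mol. Likewise, going from the gas phase to a conductor-like polarizable continuum model of acetonitrile at B3LYP-D3(BJ)/ma-def2-SVP (with p functions on hydrogen), both on the geometries optimised in a conductor-like polarizable continuum model of water, in electronic energy, raises the barrier, counted from the reactant at its lowest located minimum, by 3.3 kcal/mol. Finally, going from the gas phase to a conductor-like polarizable continuum model of water at B3LYP-D3(BJ)/ma-def2-SVP (with p functions on hydrogen), both on the geometries optimised in a conductor-like polarizable continuum model of water, in electronic energy, raises the barrier, counted from the reactant at its lowest located minimum, by 3.4 kcal/mol.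

What remains is where the step leads. The path carries a 13.9 kcal/mol reaction energy between the minima at the two ends of the path, in electronic energy at ωB97M-V/def2-TZVP//B3LYP-D3(BJ)/ma-def2-SVP (with p functions on hydrogen) in a conductor-like polarizable continuum model of water. The same minima show an 11.5 kcal/mol reaction energy between the minima at the two ends of the path, in electronic energy at B3LYP-D3(BJ)/ma-def2-SVP (with p functions on hydrogen) in a conductor-like polarizable continuum model of water. The separated species give a 17.5 kcal/mol reaction energy between the separate, relaxed molecules of the two sides, in electronic energy at ωB97M-V/def2-TZVP//B3LYP-D3(BJ)/ma-def2-SVP (with p functions on hydrogen) in a conductor-like polarizable continuum model of water. For the balance of the whole step, the blind forecast of -4.0 kcal/mol for the reaction energy in electronic energy between the separate, relaxed molecules of the two sides at ωB97M-V/def2-TZVP//B3LYP-D3(BJ)/ma-def2-SVP (with p functions on hydrogen) in a conductor-like polarizable continuum model of water turned out 21.5 kcal/mol too low.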